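`CO[C:6]1=[N:2][C@H:7](c2cc(F)cc(F)c2)[CH2:8]1>>CO[C:6](/[N:2]=[CH:7]/c1cc(F)cc(F)c1)=[CH2:8]`

`CO[C:6]1=[N:2][C@H:7](C2OCCO2)[CH2:8]1>>CO[C:6](/[N:2]=[CH:7]/C1OCCO1)=[CH2:8]`

The two reactions drawn here belong to one class: read from left to right, each is a four-electron ring opening of a 1-azetine.

The 3,5-difluorophenyl member and the 1,3-dioxolan-2-yl member start from the same core, a four-membered ring of one nitrogen and three carbon atoms with a methoxy group on it. In both reactants the ring runs from C6 through a double bond to N2, on to C7, on to the methylene carbon C8, and back to C6. The methoxy group stands on C6, and C7, a stereocentre, carries one hydrogen and the group that differs. In both reactions one bond breaks: C8-C7. The ring opens there. C6-N2 drops to a single bond, N2-C7 rises to a double bond, and C8-C6 rises to a double bond. The changed group sits directly on C7, one end of the bond that breaks. In the 3,5-difluorophenyl member it is a benzene ring with two fluorine atoms, joined to C7 through a ring carbon. The 1,3-dioxolan-2-yl member carries a saturated five-membered ring with two oxygen atoms. That ring is joined to C7 through the carbon between those oxygens. Each product is an open-chain azadiene: a methylene end at C8, double-bonded to C6, which keeps the methoxy group, then N2, double-bonded to C7, which bears the changed group and one hydrogen.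

Each structure is the one optimised in the gas phase, and the solvent model is laid on it by a single point; either member's barrier starts from the reactant at its lowest located minimum; at 1.0 kcal/mol or less a gap counts as too close to call; the barriers are told in electronic energy, all of them at B3LYP-D3(BJ)/def2-SVP.

The 3,5-difluorophenyl member's barrier stands at 29.5 kcal/mol and the 1,3-dioxolan-2-yl member's at 38.1 kcal/mol in the gas phase: the 3,5-difluorophenyl member has the lower one, by 8.6 kcal/mol.

In a conductor-like polarizable continuum model of acetonitrile, the 3,5-difluorophenyl member has a barrier of 30.3 kcal/mol and the 1,3-dioxolan-2-yl member one of 38.0 kcal/mol, a gap of 7.7 kcal/mol with the 3,5-difluorophenyl member as the lower.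

Set against the gas phase, the conductor-like model of acetonitrile moves the 3,5-difluorophenyl member's barrier by +0.8 kcal/mol and the 1,3-dioxolan-2-yl member's by -0.1 kcal/mol; with its sign, as the 1,3-dioxolan-2-yl member's barrier less the 3,5-difluorophenyl member's, the gap reads +8.6 kcal/mol and then +7.7 kcal/mol: a move of 0.9 kcal/mol.

Across 399 counted pairs of 336 reactions in this class, a barrier's move has a median size of 0.4 kcal/mol, a gap's move one of 0.4 kcal/mol, and eight of ten gaps move by no more than 0.9 kcal/mol; 266 of the pairs have a gap that is called in the gas phase: in the conductor-like model of acetonitrile the order is kept in 248 of these, turned round in none and too close to call in 18; this pair is among those counted.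

Where a further pair of the class comes in, the gap in the conductor-like model of acetonitrile is estimated as the gap in the gas phase, plus or minus 0.9 kcal/mol in eight cases of ten; a barrier by itself moves by 0.4 kcal/mol in the median, no further than a gap (0.4 kcal/mol); none of these numbers says how accurate the continuum model is.

For this pair the gap's move is 0.9 kcal/mol: within the 0.9 kcal/mol of eight in ten; the pair's order holds: the 3,5-difluorophenyl member has the lower barrier in the gas phase and in the conductor-like model of acetonitrile.

How often such an estimate holds was counted on some computed cases of the class; for further cases it may hold less often.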